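Two groups flank the reacting atoms in `C[S@:6](=[O:7])[CH2:3]/[CH:2]=[CH:1]/c1ccccn1>>C[S:6][O:7][C@H:1](c1ccccn1)[CH:2]=[CH2:3]`: a methyl group on sulfur S6 and a pyridine ring on C1, joined there through the ring carbon next to the ring nitrogen. The step drawn here, read from left to right, is a [2,3]-sigmatropic rearrangement of an allylic sulfoxide or selenoxide (the Mislow-Evans type). On the left stands the sulfoxide `C[S@:6](=[O:7])[CH2:3]/[CH:2]=[CH:1]/c1ccccn1`: S6 carries the methyl group, the oxygen O7 through a drawn double bond, and the methylene carbon C3. C3 is bonded to C2, and C2 is tied to C1 by a double bond drawn trans; C1 carries the pyridine ring and one hydrogen. On the right stands the sulfenate ester `[CH2:3]=[CH:2][C@H:1]([O:7][S:6]C)c1ccccn1`, with a chain that runs from the methyl group through S6 and O7 to C1. C1 here carries one hydrogen, the pyridine ring, O7 and a vinyl group made of C2 and C3. The new bond is C1-O7, and C3-S6 is lost. C2-C3 rises to a double bond, C1-C2 drops to a single bond, and S6-O7 drops to a single bond. The drawing marks one stereocentre on each side: S6 in the sulfoxide, C1 in the ester. Both levels are run on one set of geometries, from B3LYP-D3(BJ)/def2-SVP; a reaction energy is the difference between the reactant and the product, each at its lowest located minimum; the comparison is of electronic energies in the gas phase. This step's reaction energy reads -4.4 kcal/mol at B3LYP-D3(BJ)/def2-SVP and 3.8 kcal/mol at ωB97M-V/def2-TZVP, a shift of +8.2 kcal/mol; so the reaction energy changes sign with the level. In this class, with 139 steps counted, the shift has a median of +8.8 kcal/mol, eight of ten from +2.1 kcal/mol to +10.7 kcal/mol; this step, one of those counted, lies inside that span. For a further step in this class, the estimate of the reaction energy at ωB97M-V/def2-TZVP is the value at B3LYP-D3(BJ)/def2-SVP plus 8.8 kcal/mol, give or take 6.7 kcal/mol, that span's farthest reach from its median; that margin is on the change of level alone. Worked on this step, -4.4 kcal/mol plus 8.8 kcal/mol makes 4.4 kcal/mol; at ωB97M-V/def2-TZVP the calculation gives 3.8 kcal/mol, 0.6 kcal/mol away, inside the margin.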